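In the peracid `Fc1c(F)c(F)c([C:10](=[O:6])[O:8][OH:1])c(F)c1F` the carbon C10 carries O6, O8 and a pentafluorophenyl ring; in `C1CCC([C:10](=[O:6])[O:8][OH:1])C1` the same carbon carries O6, O8 and a cyclopentyl ring. Each peracid meets ethylene, `C=C`. The pentafluorophenyl reaction is drawn as `[CH2:5]=[CH2:2].Fc1c(F)c(F)c([C:10](=[O:6])[O:8][OH:1])c(F)c1F>>[CH2:5]1[CH2:2][O:1]1.Fc1c(F)c(F)c([C:10]([OH:6])=[O:8])c(F)c1F`, and the cyclopentyl reaction is drawn as `[CH2:5]=[CH2:2].C1CCC([C:10](=[O:6])[O:8][OH:1])C1>>[CH2:5]1[CH2:2][O:1]1.C1CCC([C:10]([OH:6])=[O:8])C1`. The atom labels are the same in both. C5-O1 and C2-O1 form, H1-O6 forms, O1-H1 breaks and O1-O8 breaks. C5-C2 drops to a single bond, C10-O6 drops to a single bond and O8-C10 rises to a double bond. The products are `[CH2:5]1[CH2:2][O:1]1` with `[O:8]=[C:10]([OH:6])c1c(F)c(F)c(F)c(F)c1F` or `[O:8]=[C:10]([OH:6])C1CCCC1`. The group that differs is bonded to C10. No bond drawn as forming or breaking ends on C10, but O6 takes up H1 and O8 parts from O1, and both oxygens are bonded to C10.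

The forecaster pictured an electrophilic transfer of O1, with electron density flowing from the alkene into the O1-O8 bond. It reasoned that a group drawing electron density from C10 would weaken O1-O8 and would stabilise the negative charge developing on the carboxylate oxygens. The forecaster expected the pentafluorophenyl ring to pull strongly through its five fluorines and the cyclopentyl group to donate mildly. It expected the pentafluorophenyl member to have the lower barrier, and it guessed a size for the gap.

Unless something else is named, barriers are counted from the separated molecules and given in electronic energy, in the gas phase, at ωB97M-V/def2-TZVP//B3LYP-D3(BJ)/def2-SVP. On the direction of the effect, the blind forecast that the pentafluorophenyl member would have the lower barrier holds: the barrier in electronic energy above the separated molecules at ωB97M-V/def2-TZVP//B3LYP-D3(BJ)/def2-SVP in the gas phase for the cyclopentyl member, 26.8 kcal/mol, is higher than that for the pentafluorophenyl member, 22.5 kcal/mol. The blind forecast of 3.0 kcal/mol for the gap by which the pentafluorophenyl member would lie below the other, both barriers taken in electronic energy above the separated molecules at ωB97M-V/def2-TZVP//B3LYP-D3(BJ)/def2-SVP in the gas phase, came out 1.3 kcal/mol too small, which counts as a hit. Set member against member, the barrier in electronic energy above the separated molecules at ωB97M-V/def2-TZVP//B3LYP-D3(BJ)/def2-SVP in the gas phase of the pentafluorophenyl member lies 4.3 kcal/mol below that of the cyclopentyl member.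

Bond orders are Wiberg bond orders in the IAO basis, at B3LYP-D3(BJ)/def2-SVP. The transition state is early in both members. The varied group stands beside O8 and O6. The next bonds to ask about are O1-O8 and H1-O6. At the transition state of the pentafluorophenyl member, O1-O8 is further along than H1-O6, and at the transition state of the pentafluorophenyl member, O1-H1 is less advanced than O1-O8. At the transition state of the cyclopentyl member, H1-O6 is less advanced than O1-O8, and at the transition state of the cyclopentyl member, O1-H1 is less advanced than O1-O8. The other bond at H1 is O1-H1: O1-H1 has made 10% of its change in bond order at the transition state of the pentafluorophenyl member, and O1-H1 has made 15% of its change in bond order at the transition state of the cyclopentyl member.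

Turning to the alkene carbons, C2-O1 and C5-O1 are about equally far along at the transition state of the pentafluorophenyl member, and at the transition state of the cyclopentyl member, C5-O1 and C2-O1 are about equally far along. C5-O1 is further along than H1-O6 at the transition state of the pentafluorophenyl member, and C5-O1 is further along than H1-O6 at the transition state of the cyclopentyl member. The two members are about the same in the mean share of their change in bond order that the several forming and breaking bonds have made, the share of its change in bond order that C5-O1 has made, the share of its change in bond order that C2-O1 has made, the share of its change in bond order that H1-O6 has made, the share of its change in bond order that O1-O8 has made and the synchronicity, all at the transition state.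

The step ends in the products named above: the reaction energy in electronic energy between the separate, relaxed molecules of the two sides at ωB97M-V/def2-TZVP//B3LYP-D3(BJ)/def2-SVP in the gas phase for the cyclopentyl member, -47.4 kcal/mol, is higher than that for the pentafluorophenyl member, -49.3 kcal/mol. Beside the barriers already given stands a second pair: the barrier in electronic energy above the separated molecules at B3LYP-D3(BJ)/def2-SVP in the gas phase for the cyclopentyl member, 16.0 kcal/mol, is higher than that for the pentafluorophenyl member, 12.9 kcal/mol.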